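The bromo member: `Br[C:4]#[N+:6][O-:2].[CH2:9]=[O:5]>>Br[C:4]1=[N:6][O:2][CH2:9][O:5]1`. The hydrogen member: `[CH:4]#[N+:6][O-:2].[CH2:9]=[O:5]>>[CH:4]1=[N:6][O:2][CH2:9][O:5]1`.

One class holds both reactions shown: taken from left to right as drawn, either one is a 1,3-dipolar cycloaddition of a nitrile oxide to a carbonyl group.

Same in both: formaldehyde stands on the left-hand side, with its carbon C9 and its oxygen O5, and beside it a nitrile oxide, the chain C4, N6, O2, with the plus charge on N6 and the minus charge on O2. The right-hand side of each reaction is one molecule, a five-membered ring running C4, N6, O2, C9, O5, with no formal charges. Two bonds are new there: C4-O5 and O2-C9. O5-C9 drops to a single bond, and C4-N6, triple on the left, is double on the right. The one group changed is the one on C4: a bromine atom in the bromo member, a hydrogen atom in the hydrogen member. On each side of both reactions, that group sits directly on C4, an atom whose bonds change.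

The four reaction energies are electronic energies, computed for the gas phase; for both members the reaction energy is taken between the separate, relaxed molecules of the two sides, right-hand side less left-hand side; reaction energies are ranked with their signs, the more negative being the lower, and not ranked at 1.0 kcal/mol or less apart; the four numbers rest on the structures optimised at B3LYP-D3(BJ)/def2-SVP.

Taken at B3LYP-D3(BJ)/def2-SVP, the reaction energy is -38.9 kcal/mol in the bromo member's case and -35.0 kcal/mol in the hydrogen member's: a difference of 3.9 kcal/mol, and the bromo member lies lower.

At ωB97M-V/def2-TZVP the bromo member shows a reaction energy of -47.5 kcal/mol, the hydrogen member one of -41.9 kcal/mol, so that the bromo member lies 5.6 kcal/mol lower.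

The difference, the hydrogen member's reaction energy less the bromo member's, is what a formal exchange would cost or give: the hydrogen member's reaction forwards together with the bromo member's backwards.

Between B3LYP-D3(BJ)/def2-SVP and ωB97M-V/def2-TZVP the shifts in reaction energy are -8.6 kcal/mol for the bromo member, -6.9 kcal/mol for the hydrogen member; that takes the difference from +3.9 kcal/mol to +5.6 kcal/mol: a change of 1.7 kcal/mol.

From 42 reactions of this class 42 pairs were formed and counted: signs aside, the median is 7.8 kcal/mol for a reaction energy's shift and 1.2 kcal/mol for a difference's change, and 1.5 kcal/mol bounds the change in eight pairs out of ten; of 40 pairs with a lower member at B3LYP-D3(BJ)/def2-SVP, that member is still the lower at ωB97M-V/def2-TZVP in 39, the other one in none, and the call is too close in 1; this pair was itself counted.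

In the case of one more pair from this class, carry the difference at B3LYP-D3(BJ)/def2-SVP over unchanged; eight times out of ten the difference at ωB97M-V/def2-TZVP lies within 1.5 kcal/mol of that; the ranking is kept in 39 of 40 ranked pairs; for a single reaction energy the median shift is 7.8 kcal/mol, two times the difference's 1.2 kcal/mol or more; whether either level is right in itself, these counts do not say.

The rule, applied to this pair, misses by 1.7 kcal/mol, outside the 1.5 kcal/mol allowed; the bromo member stays the lower member, at B3LYP-D3(BJ)/def2-SVP and at ωB97M-V/def2-TZVP.

How often such an estimate holds was counted on some computed cases of the class; for further cases it may hold less often.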